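`N[C:6](N)([N:9]=O)[CH2:7][NH2:4]`

Start with what the drawing shows you. C6 carries two amino groups and the nitroso nitrogen N9, and N9 is double-bonded to an oxygen. Next to C6 stands C7, a methylene carbon, and C7 carries the amino nitrogen N4. So N4, C7, C6 and N9 lie in a chain. Here is the step: `N[C:6](N)([N:9]=O)[CH2:7][NH2:4]>>N[C:6](N)=[CH2:7].O=[N:9][NH2:4]`. What changes? A new bond N4-N9 forms between the two ends of that chain, C6-N9 breaks, C7-N4 breaks, and C6-C7 rises to a double bond. You are left with two molecules, `C=C(N)N` and `NN=O`. At the transition state the reacting atoms form a ring of four atoms.

Which end should loosen first? The forecaster reasoned that C6-N9 would loosen first, because the two amino groups on C6 should stabilise the carbon centre left behind. It reasoned that N9, with its oxygen, could take up the electron pair. The forecaster concluded that this stretching would be the cheap, leading motion. N4 should then add to N9, and the electrons it supplies should push C7-N4 open. The forecaster expected a path in two stages. C6-N9 should lengthen first; N4-N9 should then form and C7-N4 should break on the way down. The forecaster judged that the transition state would sit about midway, in a central position. The forecaster assumed that a carbon-nitrogen bond breaking within a four-centre geometry would still be costly, amino groups or not.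

Now let us walk the path, with two conventions settled beforehand. The level is B3LYP-D3(BJ)/def2-SVP in the gas phase and the energies are given in electronic energy, unless something else is named; a barrier is counted from the minimum at the reactant end of the path. By bond order is meant the Wiberg bond order in the IAO basis, by charge the IAO charge.

Keep your eye on N9 and its two neighbours, N4 and C6: 50% into the stretch of the path in which the bonds change, the electronic energy at B3LYP-D3(BJ)/def2-SVP in the gas phase stands at 54.7 kcal/mol above the minimum at the reactant end of the path; N4-N9 is 1.84 Å long (bond order 0.57), C6-N9 is 1.98 Å long (0.52), C7-N4 is 1.83 Å long (0.71).

Where does the transition state lie? The transition state lies at 59% of the stretch of the path in which the bonds change. The blind forecast that the transition state would be central holds: judged by how far the bond changes have come at the transition state, 58% on average (under 40% early, over 60% late), the transition state is central; the per cent of the stretch says where it lies on the way, which is another measure.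

How high is the climb? The calculation arrives at a 74.0 kcal/mol barrier in electronic energy above the minimum at the reactant end of the path at ωB97M-V/def2-TZVP//B3LYP-D3(BJ)/def2-SVP in the gas phase. Beside it stands a 61.0 kcal/mol barrier in electronic energy above the minimum at the reactant end of the path at B3LYP-D3(BJ)/def2-SVP in the gas phase. The blind forecast of 42.0 kcal/mol for the barrier in electronic energy above the minimum at the reactant end of the path at B3LYP-D3(BJ)/def2-SVP in the gas phase was 19.0 kcal/mol too low.

Do the bonds change together or one after the other? C6-N9 is half changed at 54% of the stretch of the path in which the bonds change; N4-N9 is half changed at 57% of that stretch; C7-N4 is half changed at 55% of that stretch. The blind forecast that C6-N9 would change before N4-N9 along the path stays open: the calculation does not settle it. As for the shape of the path, the forecast that the path would run in two stages does not hold: the path runs in one stage.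

Now look at N4 and its two bonds: 99% into the stretch of the path in which the bonds change, the electronic energy at B3LYP-D3(BJ)/def2-SVP in the gas phase stands at 23.9 kcal/mol above the minimum at the reactant end of the path; N4-N9 is 1.39 Å long (bond order 1.16), C6-N9 is 2.47 Å long (0.03), C7-N4 is 2.59 Å long (0.00).

At 99% of that stretch the path is not yet at its end: the energy there lies 27.9 kcal/mol above the minimum at the product end of the path. The calculation gives a reaction energy of -4.0 kcal/mol in electronic energy between the minima at the two ends of the path at B3LYP-D3(BJ)/def2-SVP in the gas phase. B3LYP-D3(BJ)/def2-SVP puts this step's reaction energy too low: on the same geometries ωB97M-V/def2-TZVP gives +2.2 kcal/mol. In electronic energy the step is therefore uphill, not downhill.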